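Look at the two structures with me, with nothing else at hand. The reactant is `C[C:9](=O)[O:3]/[CH:4]=[CH:7]/N` and the product is `C[C:9](=O)[CH:7](N)[CH:4]=[O:3]`. What has to happen? The acetyl carbon C9 is bonded to the oxygen O3 in the reactant and to the carbon C7 in the product. So C9-O3 breaks and C9-C7 forms. Between them lie O3, C4 and C7, so the reacting atoms close a ring of four atoms at the transition state. C7 carries the amino group, and C4 ends up as the aldehyde carbon.

The forecaster's first thought was that an acyl group would be handed from oxygen to carbon within one molecule. It reasoned that C9 would still be partly attached to O3 while the new bond to C7 grew. A four-membered rearrangement of this kind, the forecaster argued, should be costly in itself, because the carbon-oxygen bond would have to stretch before the distant carbon could be reached.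

What did it see on the other side of the balance? The forecaster mistakenly thought that the amino group on C7 would make that carbon nucleophilic enough to reach toward the acetyl carbon, though an amino group on an alkene makes the far carbon, here C4, the nucleophilic one. It pictured the migration as something like an addition to a carbonyl group inside the molecule. The forecaster reasoned that O3 could leave readily, because a carbonyl group at C4 would be left in its place. The forecaster also expected the product to lie below the reactant, and it thought that this and the supposed push from nitrogen should keep the barrier under that of an unassisted acyl shift. The reach across the small ring, in the forecaster's view, would still leave a price to pay.

And the geometry? Both bonds should be partial and of like extent, the forecaster reasoned, with the forming bond expected to be the longer of the two. The structure as a whole was expected to stand midway along the path.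

Now to the calculation, and we start with geometry. Where is the acetyl carbon at the saddle point? Take the bond to carbon: the optimised structure has C9-C7 at 2.43 Å at the transition state. On that distance, the forecast of 2.05 Å for C9-C7 came out 0.38 Å too short. For scale, the finished bond shows C9-C7 at 1.55 Å at the product end of the path.

Then the bond to oxygen. It starts with C9-O3 at 1.35 Å at the reactant end of the path, and at the saddle point you find C9-O3 at 1.96 Å at the transition state. The forecast of 1.85 Å for C9-O3 came out 0.11 Å too short, which counts as a hit.

How far has each bond come in terms of bonding? A word on the bookkeeping: the bond orders are of Wiberg's kind, in the IAO basis and the charges are IAO charges, at B3LYP-D3(BJ)/def2-SVP. In these terms the saddle point carries a C9-C7 bond order of 0.12 at the transition state and a C9-O3 bond order of 0.28. Expressed as progress, C9-O3 has made 75% of its change in bond order, while C9-C7 has made 10% of its change in bond order. The two partial bonds are thus less alike in extent than the forecaster expected. As for the sequence, along the path C9-O3 changes before C9-C7, and the path has a single stage. You can also follow the charge on the oxygen that is left: there is -0.31 e on O3 at the reactant end of the path and -0.56 e on O3 at the transition state.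

Where on the path does that place the saddle point? The measure used is an average: the two forming and breaking bonds have made 43% of their change in bond order on average. Concerning its position, the blind forecast that the transition state would be central holds: the transition state is central.

What remains is the height. The convention comes beforehand: unless something else is named, an energy here is an electronic energy at ωB97M-V/def2-TZVP on geometries from B3LYP-D3(BJ)/def2-SVP in the gas phase, and a barrier is counted from the minimum at the reactant end of the path. Between the two ends of the path the calculation finds a 1.7 kcal/mol reaction energy in electronic energy between the minima at the two ends of the path at ωB97M-V/def2-TZVP//B3LYP-D3(BJ)/def2-SVP in the gas phase. Two other functionals were tried on the same geometries, giving a barrier in electronic energy above the minimum at the reactant end of the path at B3LYP-D3(BJ)/def2-SVP in the gas phase that comes to 55.3 kcal/mol. Beside it stands a barrier in electronic energy above the minimum at the reactant end of the path at M06-2X/def2-TZVP//B3LYP-D3(BJ)/def2-SVP in the gas phase that comes to 59.4 kcal/mol. Then comes a barrier in electronic energy above the minimum at the reactant end of the path at ωB97M-V/def2-TZVP//B3LYP-D3(BJ)/def2-SVP in the gas phase that comes to 58.1 kcal/mol. And the verdict on the height: the blind forecast of 33.0 kcal/mol for the barrier in electronic energy above the minimum at the reactant end of the path at ωB97M-V/def2-TZVP//B3LYP-D3(BJ)/def2-SVP in the gas phase came out 25.1 kcal/mol too low.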